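Good morning, everyone; put the two partners side by side and look at the groups on the atoms that will react. On the left you have `c1ccc([N+:4](=[CH2:3])[O-:1])cc1`. C3 is a methylene end that carries two hydrogens and is double-bonded to N4. N4 bears the positive charge and holds the phenyl ring and O1, and O1 bears the negative charge. The other partner is `FC(F)C[C:7]#[CH:9]`. C9 is the terminal alkyne carbon with its one hydrogen. C7, triple-bonded to C9, carries a methylene group, and the next carbon along that chain holds two fluorine atoms.

Now you can read the whole step: `c1ccc([N+:4](=[CH2:3])[O-:1])cc1.FC(F)C[C:7]#[CH:9]>>FC(F)C[C:7]1=[CH:9][O:1][N:4](c2ccccc2)[CH2:3]1`.

As drawn, from left to right, this step is a 1,3-dipolar cycloaddition of a nitrone to an alkyne.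

Read across the arrow and you see two bonds form, C3-C7 and O1-C9. C3-N4 drops to a single bond. C7-C9, triple on the left, is drawn double on the right. Count the atoms involved: O1, N4 and C3 come from one partner, C7 and C9 from the other. Notice which end goes where: the methylene end C3 joins C7, the alkyne carbon with the chain, and the terminal carbon C9 joins O1. The product has a ring of five members, running O1, N4, C3, C7, C9. N4 keeps its phenyl ring, C7 keeps its chain, C9 keeps its hydrogen, and the product as drawn carries no formal charges.

Two conventions now. The setting, unless another is named: electronic energy, B3LYP-D3(BJ)/def2-SVP, the gas phase, with a barrier measured from the complex of the two partners. Also, by bond order is meant the Wiberg bond order in the IAO basis.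

Take C3-C7 and O1-C9 and follow them along the path. The point at 4% of the stretch of the path in which the bonds change has an electronic energy at B3LYP-D3(BJ)/def2-SVP in the gas phase of 7.3 kcal/mol above the complex of the two partners, with 2.67 Å for C3-C7 (bond order 0.06), 2.49 Å for O1-C9 (0.07).

Where does the transition state lie? 38% of the stretch of the path in which the bonds change lies before the transition state.

How high does it stand? The calculation gives a barrier of 14.4 kcal/mol at B3LYP-D3(BJ)/def2-SVP in the gas phase, in electronic energy, above the complex of the two partners, set beside a barrier of 18.3 kcal/mol at ωB97M-V/def2-TZVP//B3LYP-D3(BJ)/def2-SVP in the gas phase, in electronic energy, above the complex of the two partners.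

How far have the bond changes come there? Judged by how far the bond changes have come at the transition state, 30% on average (under 40% early, over 60% late), the transition state is early; the per cent of the stretch says where it lies on the way, which is another measure. The path runs in one stage.

Look once more at C3-C7 and O1-C9. The point at 74% of the stretch of the path in which the bonds change has an electronic energy at B3LYP-D3(BJ)/def2-SVP in the gas phase of 9.2 kcal/mol below the complex of the two partners, with 1.72 Å for C3-C7 (bond order 0.84), 1.78 Å for O1-C9 (0.75). The point at 74% of that stretch is not the path's end: its energy stands 36.4 kcal/mol above the minimum at the product end of the path. The whole step carries a reaction energy of -45.6 kcal/mol at B3LYP-D3(BJ)/def2-SVP in the gas phase, in electronic energy, between the minima at the two ends of the path.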